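`C/[N:9]=[N+:1](\C)[N-:8]C(=O)C(F)(F)F.C[C:6](C)=[CH2:7]`

Which bonds have to be made and broken among N9, N8, C6 and C7 in `C/[N:9]=[N+:1](\C)[N-:8]C(=O)C(F)(F)F.C[C:6](C)=[CH2:7]>>C[N:9]1[N:1](C)[N:8](C(=O)C(F)(F)F)[CH2:7][C:6]1(C)C`? As drawn, from left to right, this step is a 1,3-dipolar cycloaddition of an azimine to an alkene. Take the answer bond by bond. N9-C6 forms and N8-C7 forms, and these are the two new bonds of the step. Nothing in the drawing breaks outright: N9-N1 drops to a single bond, and C6-C7 drops to a single bond.

Now the molecules. What is the azimine? It is a chain of three nitrogens: N9, N1 and N8. N9 carries a methyl group and is double-bonded to N1. N1 carries the second methyl group and the formal positive charge. N8 is singly bonded to N1, carries the formal negative charge and bears a trifluoroacetyl group, a carbonyl carbon with a trifluoromethyl group on it. N9 and N8 are the two ends of the chain, and they take up the new bonds.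

What about the alkene? C6 bears two methyl groups, and C7 is a methylene end with two hydrogens. Which end meets which? As drawn, N9, the end with the methyl group, meets C6, and N8, the end with the trifluoroacetyl group, meets C7.

What is new in the product? It has a five-membered ring of N9, N1, N8, C7 and C6, with single bonds throughout the ring and the formal charges gone. N9 and N1 each keep a methyl group, N8 keeps its trifluoroacetyl group, and C6 keeps its two methyl groups.

Counted from the separated molecules: electronic energies, gas phase, geometries from B3LYP-D3(BJ)/def2-SVP throughout. 16.8 kcal/mol at B3LYP/def2-SVP, 6.4 kcal/mol at B3LYP-D3(BJ)/def2-SVP: this step's barrier moves by -10.4 kcal/mol between the two. For that change the class's median is -10.3 kcal/mol over 162 steps computed alike; eight of ten lie between -11.6 kcal/mol and -8.5 kcal/mol; this step lies inside that span. A next step of this class computed alike: its barrier at B3LYP/def2-SVP plus the class's median, give or take 1.8 kcal/mol, is what to expect at B3LYP-D3(BJ)/def2-SVP: it held in eight of ten or more of these steps. This step's own sum, 6.5 kcal/mol, misses its barrier at B3LYP-D3(BJ)/def2-SVP by 0.1 kcal/mol: within the allowance; taken as it is, the barrier at B3LYP/def2-SVP misses that at B3LYP-D3(BJ)/def2-SVP by 10.4 kcal/mol; this step is one of the 162 steps counted. This step's barrier is better taken from ωB97M-V/def2-TZVP, which on the same geometries gives 15.4 kcal/mol.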